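Which bonds have to be made and which broken in `C[C:2](Cl)=[C:8]=O.C1C[CH:7]=[CH:4]1>>C[C@:2]1(Cl)[C:8](=O)[C@@H:4]2CC[C@H:7]12`?

As drawn, from left to right, this step is a [2+2] cycloaddition of a ketene with an alkene to a cyclobutanone.

C2-C7 forms, and C8-C4 forms as well. Nothing breaks outright: C2-C8 drops to a single bond, and C4-C7 drops to a single bond.

What are the two molecules on the left? The first is a ketene: C2 carries a chlorine atom and a methyl group and is double-bonded to C8, which is double-bonded to oxygen. The second is cyclobutene, a ring of four carbons with its double bond between C4 and C7. Each of these two atoms carries one hydrogen and one ring methylene.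

And what stands on the right? A single molecule, a cyclobutanone whose ring runs through C2, C8, C4 and C7. It shares the bond between C4 and C7 with a second four-membered ring, the carbon skeleton of the cyclobutene. C2 now carries four different groups: chlorine, methyl, C8 and C7. C2, C4 and C7 are stereocentres as drawn.

Each reaction energy is taken between the separate, relaxed molecules of the two sides; the two levels differ in how the energy is computed, not in the structures: the geometries are those of B3LYP-D3(BJ)/def2-SVP; the comparison is of electronic energies in the gas phase. For this step the calculation gives a reaction energy of -36.0 kcal/mol at M06-2X/def2-TZVP and of -39.4 kcal/mol at ωB97M-V/def2-TZVP; that is a shift of -3.4 kcal/mol. In this class, with 85 steps counted, shifts run from -3.6 kcal/mol to -2.5 kcal/mol in eight cases of ten, with a median of -2.9 kcal/mol; among those counted, this step lies inside that span. For a further step in this class, take 2.9 kcal/mol off the value at M06-2X/def2-TZVP, and the result estimates that step's reaction energy at ωB97M-V/def2-TZVP, allowing 0.7 kcal/mol, as far as that span reaches from the median; what the margin covers is the shift's spread among the counted steps, not the error of either level. On this step: -36.0 kcal/mol less 2.9 kcal/mol gives -38.9 kcal/mol; at ωB97M-V/def2-TZVP the calculation gives -39.4 kcal/mol, a gap of 0.5 kcal/mol, inside the margin.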